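What sits at the reacting atoms? In the aminodiene `C=C[C:7](=C)[NH2:4]`, the amino group N4 stands on C7, and C7 also carries a vinyl group and a methylene end joined to it by a double bond. In carbon monoxide, `[C-:3]#[O+:9]`, C3 has a triple bond to O9; C3 bears the formal negative charge and O9 the formal positive one.

What is the whole change as drawn? The step is `[C-:3]#[O+:9].C=C[C:7](=C)[NH2:4]>>C=C[C:7](=C)[C:3](=[O:9])[NH2:4]`. The steps classed with this one are steps that start from two molecules, taken from a public data set and computed anew; they share one pattern of bonds with it: a carbon-carbon bond forms, a carbon-nitrogen bond forms, a carbon-nitrogen bond breaks and a carbon-oxygen triple bond becomes a double bond. The class takes in which changing bonds share an atom and leaves out all else in a structure; in size the members go up to 10 non-hydrogen atoms.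

Which bonds change between these atoms? C3-C7 forms, C3-N4 forms and C7-N4 breaks, all in the same step, and C3-O9 drops to a double bond.

What is new in the product? C3 stands between C7 and N4 and bears a double bond to O9: an amide group sits on C7 where the amino group stood, and C3 and O9 carry no formal charge.

What shape do the reacting atoms take at the saddle point? C3, C7 and N4 form a ring of three atoms there, and O9 lies outside it.

On geometries from B3LYP-D3(BJ)/def2-SVP throughout: electronic energies in the gas phase, with barriers from the separated molecules. At B3LYP/def2-SVP this step's barrier is 80.4 kcal/mol, at B3LYP-D3(BJ)/def2-SVP 77.0 kcal/mol: a move by -3.4 kcal/mol. The class's own record, 68 steps computed alike: a median move of -3.4 kcal/mol, eight of ten from -4.0 kcal/mol to -2.9 kcal/mol: this step lies inside that span. For a next step of this class computed alike, add the class's median to its barrier at B3LYP/def2-SVP and allow 0.6 kcal/mol either way for the barrier at B3LYP-D3(BJ)/def2-SVP: of the steps counted, eight of ten or more bear that out. Taken as it is, this step's barrier at B3LYP/def2-SVP misses the one at B3LYP-D3(BJ)/def2-SVP by 3.4 kcal/mol; once the median is added the distance is 0.0 kcal/mol (the sum: 77.0 kcal/mol): within the allowance. This step is one of the 68 steps counted.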